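To get from the left side to the right side of `[CH2:5]=[N+:3]=[N-:8].COB(OC)[C:6]#[CH:1]>>COB(OC)[C:6]1=[CH:1][N:8]=[N:3][CH2:5]1`, two new bonds have to be made: C5-C6 forms and N8-C1 forms. The step drawn here, read from left to right, is a 1,3-dipolar cycloaddition of a diazo compound to an alkyne.

Take the two molecules on the left in turn. One is diazomethane, `[CH2:5]=[N+:3]=[N-:8]`: a carbon, C5, with two hydrogens on it, joined to a central nitrogen, N3, which is joined in turn to an end nitrogen, N8. As drawn, N3 carries the positive formal charge and N8 the negative one. The other molecule is the alkyne `[CH:1]#[C:6]B(OC)OC`. Its triple bond runs between C1 and C6. C1 bears one hydrogen and nothing else. C6 bears a boron atom directly, and that boron carries two methoxy groups, which puts two oxygens one atom further out from the reacting carbon.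

Now read across the arrow. The carbon end of the diazo compound, C5, is bonded in the product to the boron-bearing carbon, C6. The end nitrogen, N8, is bonded to the hydrogen-bearing carbon, C1. C5-N3 drops to a single bond. C6-C1 drops to a double bond. N3-N8 is drawn as a double bond on both sides of the arrow. Nothing leaves the molecule: every atom on the left is still there on the right, and the formal charges of the left side are gone.

The product is `COB(OC)[C:6]1=[CH:1][N:8]=[N:3][CH2:5]1`, a five-membered ring with two nitrogens side by side. Walk round it from C5: a single bond to N3, a double bond to N8, a single bond to C1, a double bond to C6, and a single bond back to C5. C5 keeps its two hydrogens and C1 keeps its one. The boron stays on C6 with both methoxy groups, and its own bonds are untouched in the drawing. All of this is one step, and at its saddle point the reacting atoms C5, N3, N8, C1 and C6 form a ring of five atoms.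

Counted from the complex of the two partners, the energies are electronic, at B3LYP-D3(BJ)/def2-SVP in the gas phase; how far a bond has come is measured by the share made of its change in Wiberg bond order from end to end of the path. 17.2 kcal/mol up to the saddle point, -45.6 kcal/mol from end to end of the path. The saddle point has C5-C6 at 2.25 Å (bond order 0.30) and N8-C1 at 2.25 Å (bond order 0.29). The 233 steps of its class, computed alike, have a median of 27% for how far the two forming bonds have come at the saddle point, and eight of ten lie between 23% and 30%; here it is 28% on the mean: this step lies inside that span. Cut in two at their median reaction energy, -44.0 kcal/mol, these steps part so: the more downhill half has its saddle points at a median of 25%, the other half at 28%: in this class the bonds have come less far at the saddle points of the more downhill steps; this step is of the more downhill half. Beside two other classes computed alike, from the most downhill on, each with its median reaction energy and the median of how far the bonds have come at its saddle points: this step's own class, 233 steps: -44.0 kcal/mol, 27%; 209 steps of the kind a four-electron ring opening of a 2H-oxete: -27.6 kcal/mol, 48%; 158 steps of the kind a loss of carbon monoxide from a furan-2,3-dione to an alpha-oxoketene: +18.8 kcal/mol, 69%. A next step of this step's class has 4 points to allow for around the class's median: eight of ten or more of its steps keep within that; less far the more downhill that next step is.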